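`C[C@H:6]1[CH:2]=[C:5](C(=O)C(F)(F)F)[CH2:3][S:7]1(=O)=O>>C/[CH:6]=[CH:2]/[C:5](C(=O)C(F)(F)F)=[CH2:3].O=[S:7]=O`

`CC(=O)OC[C:5]1=[CH:2][C@H:6](C)[S:7](=O)(=O)[CH2:3]1>>CC(=O)OC[C:5](/[CH:2]=[CH:6]/C)=[CH2:3].O=[S:7]=O`

The two reactions drawn here belong to one class: read from left to right, each is a cheletropic loss of sulfur dioxide from a 3-sulfolene to a diene.

The trifluoroacetyl member and the acetoxymethyl member start from the same core: a five-membered ring of four carbons and one sulfur, with two oxygens on the sulfur and one carbon-carbon double bond in the ring. In each reactant S7 is bonded to C3, a methylene carbon, and to C6, a stereocentre that bears a methyl group. C2 and C5 are the doubly bonded ring carbons, with C2 joined to C6 and C5 joined to C3. In both reactions two bonds break, C6-S7 and C3-S7. C6-C2 rises to a double bond, C5-C3 rises to a double bond, and C2-C5 drops to a single bond. The one group that is changed stands on C5. In the trifluoroacetyl member C5 carries a carbonyl carbon that is bonded to a carbon with three fluorines; in the acetoxymethyl member C5 carries a methylene group linked through oxygen to an acetyl group. C5 is an end of both C5-C3 and C2-C5, and it lies next to C3, which loses its bond to S7. The products are sulfur dioxide, which holds S7, and an open-chain diene with the methyl group on C6, a terminal methylene at C3 and the changed group on C5.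

One set of geometries, from B3LYP-D3(BJ)/def2-SVP, serves both levels; no lower barrier is named where the two lie within 1.0 kcal/mol; the kind of energy and the medium stay the same throughout: electronic energy, in the gas phase; either member's barrier starts from the reactant at its lowest located minimum.

For the trifluoroacetyl member the barrier at M06-2X/def2-TZVP is 30.9 kcal/mol, for the acetoxymethyl member it is 28.6 kcal/mol; the acetoxymethyl member's is the lower by 2.3 kcal/mol.

The trifluoroacetyl member's barrier stands at 33.1 kcal/mol and the acetoxymethyl member's at 30.7 kcal/mol at ωB97M-V/def2-TZVP; between the two lies a gap of 2.4 kcal/mol, the acetoxymethyl member being the lower.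

With the change of level the trifluoroacetyl member's barrier moves by +2.2 kcal/mol and the acetoxymethyl member's by +2.1 kcal/mol; taken as the acetoxymethyl member's barrier less the trifluoroacetyl member's, the gap is -2.3 kcal/mol at M06-2X/def2-TZVP and -2.4 kcal/mol at ωB97M-V/def2-TZVP, a move of 0.1 kcal/mol.

With 397 pairs of 293 reactions of this class counted, by size, the median move is 2.1 kcal/mol for a barrier and 0.2 kcal/mol for a gap, and eight gaps of ten move by 0.4 kcal/mol or less; 240 of the pairs have a gap that is called at M06-2X/def2-TZVP: at ωB97M-V/def2-TZVP the order is kept in 227 of these, turned round in none and too close to call in 13; this pair is among those counted.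

When a further pair of the class is taken up, what the gap is at M06-2X/def2-TZVP serves as the estimate at ωB97M-V/def2-TZVP, and eight of ten stay within 0.4 kcal/mol of that; a barrier by itself moves by 2.1 kcal/mol in the median, at least twice as far as a gap (0.2 kcal/mol); the 0.4 kcal/mol comes from the spread of the gaps' moves and says nothing of the error of either level.

For this pair the gap's move is 0.1 kcal/mol: within the 0.4 kcal/mol that covers eight cases of ten; and the order stands: the lower barrier is the acetoxymethyl member's at M06-2X/def2-TZVP and at ωB97M-V/def2-TZVP.

How often such an estimate holds was counted on some computed cases of the class; for further cases it may hold less often.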